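`Cc1cccc([C:5]#[N+:6][S-:3])c1.CO[C:4]#[CH:7]>>CO[c:4]1[c:5](-c2cccc(C)c2)[n:6][s:3][cH:7]1`

`Cc1cccc([C:5]#[N+:6][S-:3])c1.C[C:4]#[CH:7]>>Cc1cccc(-[c:5]2[n:6][s:3][cH:7][c:4]2C)c1`

Read from left to right, both reactions drawn here are of one class: each is a 1,3-dipolar cycloaddition of a nitrile sulfide to an alkyne.

The same nitrile sulfide goes into both reactions: a chain of C5, N6 and S3, with a benzene ring on C5. That ring has a methyl group of its own at the meta position and stays untouched. N6 carries the formal positive charge and S3 the formal negative charge. The partner in each case is a terminal alkyne, with C4 triple-bonded to C7 and a hydrogen on C7. Two new bonds form in both reactions, C5-C4 and S3-C7. As drawn, no bond breaks outright: C5-N6 and C4-C7, both triple in the reactants, stay on as ring bonds. The one change between the reactions is the group on C4. In the methoxy member the alkyne is methoxyacetylene, with the oxygen of a methoxy group attached to C4. In the methyl member the alkyne is propyne, with a methyl group attached to C4. Either way, the group sits directly on an atom that takes a new bond. Each product is an isothiazole, a five-membered ring of one sulfur, one nitrogen and three carbons. Around the ring the atoms run S3, N6, C5, C4, C7. C5 carries the benzene ring, C7 keeps its hydrogen, and C4 keeps the methoxy group in the methoxy member and the methyl group in the methyl member.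

Both members' barriers are counted from the separated molecules; all barriers here are electronic energies in the gas phase; the energies at both levels rest on the geometries optimised at B3LYP-D3(BJ)/def2-SVP; a gap is called only where it is larger than 1.0 kcal/mol. For the methoxy member the barrier at B3LYP-D3(BJ)/def2-SVP is 8.5 kcal/mol, for the methyl member it is 10.1 kcal/mol; the gap is 1.6 kcal/mol, and the lower barrier is the methoxy member's. At ωB97M-V/def2-TZVP one finds a barrier of 12.7 kcal/mol for the methoxy member and of 13.6 kcal/mol for the methyl member: the two lie 0.9 kcal/mol apart, too close to call. Set against B3LYP-D3(BJ)/def2-SVP, ωB97M-V/def2-TZVP moves the methoxy member's barrier by +4.2 kcal/mol and the methyl member's by +3.5 kcal/mol; the gap, the methyl member's barrier less the methoxy member's, goes from +1.6 kcal/mol to +0.9 kcal/mol: a move of 0.7 kcal/mol. Across 312 counted pairs of 247 reactions in this class, barriers move by 3.8 kcal/mol in the median, gaps by 0.3 kcal/mol, each taken without its sign; in eight of ten pairs the gap moves by 0.7 kcal/mol at most; of the 99 pairs whose gap is called at B3LYP-D3(BJ)/def2-SVP, the order at ωB97M-V/def2-TZVP is the same in 84, the reverse in none and too close to call in 15; this pair is among those counted. Should a further pair of this class come up, the gap at ωB97M-V/def2-TZVP is usually found within 0.7 kcal/mol of the gap at B3LYP-D3(BJ)/def2-SVP; a barrier by itself moves by 3.8 kcal/mol in the median, at least twice as far as a gap (0.3 kcal/mol); the 0.7 kcal/mol comes from the spread of the gaps' moves and says nothing of the error of either level. This pair's own move of the gap, 0.7 kcal/mol, lies within the 0.7 kcal/mol that covers eight cases of ten; the pair's order, called at B3LYP-D3(BJ)/def2-SVP, comes too close to call at ωB97M-V/def2-TZVP.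

How often such an estimate holds was counted on some computed cases of the class; for further cases it may hold less often.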